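`Brc1ccc(-[c:1]2[n:6][n:10][cH:5][n:7][n:11]2)cc1.C[C:4]#[CH:2]>>C[C:4]1=[CH:2][C@:1]2(c3ccc(Br)cc3)[N:6]=[N:10][C@H:5]1[N:7]=[N:11]2`

`Br[c:1]1[n:6][n:10][cH:5][n:7][n:11]1.C[C:4]#[CH:2]>>C[C:4]1=[CH:2][C@:1]2(Br)[N:6]=[N:10][C@H:5]1[N:7]=[N:11]2`

Taken from left to right as drawn, each of the two reactions is a Diels-Alder reaction of an azine with an alkyne.

In the 4-bromophenyl member and the bromo member alike, the left-hand side holds propyne, whose triple bond joins C2, which carries hydrogen, to C4, which carries the methyl group. Beside it stands a six-membered ring of four nitrogen atoms and two carbon atoms. Its atoms run C1, N6, N10, C5, N7, N11 around the ring, and C5 carries hydrogen. The right-hand side of each reaction is a single bicyclic molecule. It has two bonds that the left-hand side lacks: C1-C2 forms and C5-C4 forms. C1 and C5 are joined there through three bridges of two atoms each: C2 and C4, N6 and N10, N7 and N11. C2-C4 is a double bond on the right-hand side. N6-N10 and N11-N7 each rise to a double bond, and C1-N6, C1-N11, N10-C5 and N7-C5 each drop to a single bond. Every pair of atoms bonded on the left-hand side is still bonded on the right-hand side. The one group that is changed stands on C1. In the 4-bromophenyl member it is a 4-bromophenyl group, attached through a ring carbon, with its bromine on the ring position opposite that carbon. In the bromo member it is a bromine atom. On both sides of each reaction, this group sits directly on C1, an atom whose bonds change.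

Only the kind of energy changes; level and medium stay B3LYP-D3(BJ)/def2-SVP and the gas phase; one definition serves both members: right-hand side less left-hand side, taken between the separate, relaxed molecules of the two sides; two reaction energies within 1.0 kcal/mol of each other are too close to call; otherwise the more negative one is named as the lower; the four numbers rest on the structures optimised at B3LYP-D3(BJ)/def2-SVP, on which the harmonic frequencies are computed at the same level; the conditions behind a free energy are an ideal gas at 1 atm for each molecule, and 298.15 K; a product that is one molecule has less free motion than the two reactants had, and only the free energy counts that loss of entropy.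

Taken in electronic energy, the reaction energy is -34.4 kcal/mol in the 4-bromophenyl member's case and -39.5 kcal/mol in the bromo member's: the bromo member is lower in reaction energy by 5.1 kcal/mol.

The 4-bromophenyl member has a reaction energy of -19.6 kcal/mol in free energy, the bromo member one of -23.7 kcal/mol: a difference of 4.1 kcal/mol, and the bromo member lies lower.

Subtracting the 4-bromophenyl member's reaction energy from the bromo member's gives the energy of a formal exchange: the bromo member's reaction forwards, the 4-bromophenyl member's backwards.

Between electronic energy and free energy the shifts in reaction energy are +14.8 kcal/mol for the 4-bromophenyl member, +15.8 kcal/mol for the bromo member: the difference goes from -5.1 kcal/mol to -4.1 kcal/mol, a change of 1.0 kcal/mol.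

For 100 counted pairs from 84 reactions of the class, the median shift of a reaction energy is 16.9 kcal/mol in size, the median change of a difference 1.0 kcal/mol; eight in ten differences change by 1.6 kcal/mol or less; a lower member can be named in electronic energy in 82 pairs: in free energy the same member is lower in 77, the other in none, and the call is too close in 5; the pairs counted for the class include this pair.

In the case of one more pair from this class, the difference in electronic energy is kept as the estimate in free energy, with 1.6 kcal/mol either way covering eight cases out of ten; the lower member stays the lower in 77 of 82 pairs that can be ranked; single reaction energies are shifted at least twice as much, 16.9 kcal/mol against 1.0 kcal/mol in the median; the counts compare one setting with the other and give no verdict on the harmonic treatment.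

This pair's own difference changes by 1.0 kcal/mol between the two settings, within the rule's 1.6 kcal/mol; the bromo member stays the lower member, in electronic energy and in free energy.

How often such an estimate holds was counted on some computed cases of the class; for further cases it may hold less often.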